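The methyl member is drawn as `C[C:9]1=[CH:8]C[CH:2]=[CH:1]1.FC(F)(F)[CH:3]=[O:5]>>C[C:9]1=[CH:1][C@H:2]2C[C@@H:8]1[O:5][C@@H:3]2C(F)(F)F`, and the chloro member as `Cl[C:9]1=[CH:8]C[CH:2]=[CH:1]1.FC(F)(F)[CH:3]=[O:5]>>FC(F)(F)[C@H:3]1[C@H:2]2C[C@H:8]([C:9](Cl)=[CH:1]2)[O:5]1`. The two reactions drawn here belong to one class: read from left to right, each is a hetero-Diels-Alder reaction of a diene with a heterodienophile.

A single substituent separates the two structures: the methyl group on C9 of the methyl member is a chlorine atom in the chloro member. The rest of the drawing is common to both. The diene is a cyclopentadiene ring of five carbon atoms, with double bonds between C9 and C8 and between C2 and C1; C9 is bonded to C1, and an unlabelled methylene carbon links C8 and C2. The heterodienophile is trifluoroacetaldehyde, whose carbonyl carbon C3 carries the trifluoromethyl group and is double-bonded to O5. Two bonds form: C2-C3 and C8-O5. No bond breaks outright: C3-O5 drops to a single bond, as do C9-C8 and C2-C1, and C1-C9 rises to a double bond. The varied group stands on an inner carbon of the diene, an atom that forms no new bond of its own. C9 is directly bonded to C8, one end of the C8-O5 bond. Each product is a bridged bicycle: a six-membered ring of C8, O5, C3, C2, C1 and C9, spanned between C2 and C8 by the methylene carbon. The trifluoromethyl group stands on C3, and the varied group stays on C9, at the C1-C9 double bond.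

No structure is optimised anew for either level: the geometries are those of B3LYP-D3(BJ)/def2-SVP; the two barriers have one kind of zero: the separated molecules; every barrier below is an electronic energy in the gas phase; which barrier is the lower is said only for gaps over 1.0 kcal/mol. The methyl member comes to a barrier of 14.2 kcal/mol at B3LYP/def2-SVP, the chloro member to one of 16.3 kcal/mol; the gap is 2.1 kcal/mol, and the lower barrier is the methyl member's. The barriers at B3LYP-D3(BJ)/def2-SVP are 7.4 kcal/mol for the methyl member and 9.5 kcal/mol for the chloro member: the two lie 2.1 kcal/mol apart, and the methyl member has the lower barrier. The change from B3LYP/def2-SVP to B3LYP-D3(BJ)/def2-SVP moves the methyl member's barrier by -6.8 kcal/mol and the chloro member's by -6.8 kcal/mol; the gap, the chloro member's barrier less the methyl member's, stays at +2.1 kcal/mol: no move, to the tenth. Across 509 counted pairs of 516 reactions in this class, barriers move by 7.2 kcal/mol in the median, gaps by 0.3 kcal/mol, each taken without its sign; in eight of ten pairs the gap moves by 0.8 kcal/mol at most; counted over the 349 pairs whose gap is called at B3LYP/def2-SVP: the same order at B3LYP-D3(BJ)/def2-SVP in 322, the other order in 2, too close to call in 25; this pair is one of those counted. When a further pair of the class is taken up, take the gap at B3LYP/def2-SVP as the estimate of the gap at B3LYP-D3(BJ)/def2-SVP, usually to within 0.8 kcal/mol; a barrier by itself moves by 7.2 kcal/mol in the median, at least twice as far as a gap (0.3 kcal/mol); these numbers leave aside how near either level comes to the truth. This pair's gap moves by 0.0 kcal/mol, within the 0.8 kcal/mol that eight of ten keep; the pair's order holds: the methyl member has the lower barrier at B3LYP/def2-SVP and at B3LYP-D3(BJ)/def2-SVP.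

How often such an estimate holds was counted on some computed cases of the class; for further cases it may hold less often.

Each member's transition state is the exo one; the endo paths are not compared here.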